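In `CC(C)/[CH:5]=[S+:4]/[O-:7].COC(OC)[C:2]#[CH:9]>>COC(OC)[C:2]1=[CH:9][O:7][S:4][C@H:5]1C(C)C` the bonds to be made are C5-C2 and O7-C9, and the bonds to be given up are the second bond of C5-S4 and one of the two extra bonds of C2-C9.

As drawn, from left to right, this step is a 1,3-dipolar cycloaddition of a sulfine (a thiocarbonyl oxide) to an alkyne. This sulfine has two forms, and this step starts from the one with the larger group on carbon across from the oxygen; its barrier and reaction energy count from that form alone.

On the sulfine, C5 carries one hydrogen and an isopropyl group and is double-bonded to S4. S4 is drawn with a formal positive charge, and O7, bonded to S4, with a formal negative charge. The alkyne is a terminal one: C9 carries a hydrogen, and C2 carries a carbon that bears one hydrogen and two methoxy groups. The pairing as drawn joins the sulfine's carbon, C5, to the substituted alkyne carbon, C2, and the sulfine's oxygen, O7, to the alkyne end, C9. C5-S4 drops to a single bond. The triple bond C2-C9 becomes a double bond. The new bonds close a five-membered ring in the product, and that product carries no formal charges. C5 becomes a stereocentre, drawn as one configuration, with a hydrogen, the isopropyl group, S4 and C2 around it.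

All barriers rest on electronic energies from B3LYP-D3(BJ)/def2-SVP; every structure stays as optimised in the gas phase; a solvent model changes the energy alone; barriers are heights above the separated molecules. For this step a barrier of 8.2 kcal/mol in the gas phase stands beside one of 10.0 kcal/mol in a conductor-like polarizable continuum model of toluene; that makes a shift of +1.8 kcal/mol. Looking at all 695 counted steps of this class, the median of the shifts is +1.7 kcal/mol, and +0.9 kcal/mol to +2.3 kcal/mol is the span of eight in ten; this step belongs to those counted and lies within that span. As for a further step of this class, add 1.7 kcal/mol to its barrier in the gas phase to estimate the one in the conductor-like model of toluene, in most cases within 0.8 kcal/mol, the farthest that the span runs from its median; what the margin covers is the shift's spread among the counted steps, not a model's error. For the step at hand, 8.2 kcal/mol plus 1.7 kcal/mol gives 9.9 kcal/mol; computed in the conductor-like model of toluene, the barrier is 10.0 kcal/mol; the two lie 0.1 kcal/mol apart, inside the margin; without the 1.7 kcal/mol of the rule the gap is 1.8 kcal/mol.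

How often such an estimate holds was counted on some computed cases of the class; for further cases it may hold less often.

The def2-SVP basis is too small for the bonds of oxidised sulfur. On the same geometries the more reliable ωB97M-V/def2-TZVP gives this step a gas-phase barrier of 19.6 kcal/mol.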